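Student: How far does the barrier of this step shift between the two calculations, and what should I allow for on a next step of its class?

Tutor: Let us begin with the drawing, `C/[CH:7]=[CH:4]\[C:9](=[O:3])[N:1](C)O>>C[CH:7]([CH:4]=[C:9]=[O:3])[N:1](C)O`, and with the groups on and next to its reacting atoms. C9 is a carbonyl carbon: it carries O3 through a double bond, N1 as its amide nitrogen, and C4 as the alkene carbon next to it. Besides C9, N1 bears a methyl group and a hydroxyl group. C4 bears one hydrogen. C7, the other alkene carbon, bears one hydrogen and a methyl group. The double bond between C4 and C7 is drawn cis, with that methyl group and C9 on the same side.

Steps of two public data sets, computed anew, with the same pattern of forming, breaking and order-changing bonds between the same elements make up its class.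

Now read across the arrow. Reactant and product are isomers, and every hydrogen stays on its atom. N1 has three bonds on both sides: one to its methyl group, one to its hydroxyl oxygen and one to a carbon. That carbon is C9 in the reactant and C7 in the product. The N1-C7 bond forms, and the N1-C9 bond breaks in the same step. C4-C7 drops to a single bond, and C9-C4 rises to a double bond. C9-O3 is drawn double on both sides of the arrow. At the saddle point, N1, C9, C4 and C7 form a four-membered ring, with O3 outside it. The product is a ketene: C9 now bears only its two double bonds, to C4 and O3, and C7 is a saturated carbon bearing N1, C4, a hydrogen and the methyl group.

Electronic energies in the gas phase, barriers from the minimum at the reactant end of the path; both levels on geometries from B3LYP-D3(BJ)/def2-SVP.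

The barrier of this step: 60.3 kcal/mol at M06-2X/def2-TZVP; 58.5 kcal/mol at ωB97M-V/def2-TZVP; the move, -1.8 kcal/mol.

Over 181 steps of the class, computed alike, that change has a median of -1.5 kcal/mol; its middle eight tenths run from -2.2 kcal/mol to -0.9 kcal/mol: this step lies inside that span.

What to allow for on a next step of this class computed alike: 0.7 kcal/mol around the barrier at M06-2X/def2-TZVP with the class's median added, as in eight of ten or more of these steps.

This step's own sum, 58.8 kcal/mol, misses its barrier at ωB97M-V/def2-TZVP by 0.3 kcal/mol: within the allowance; without the median added the miss is 1.8 kcal/mol; this step is one of the 181 steps counted.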